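`[OH+]=C(/[CH:5]=[CH:4]/F)/[CH:8]=[CH:2]/F`

Fluorine stands on C2 and on C4, the two outer carbons of the cation in `[OH+]=C(/[CH:5]=[CH:4]/F)/[CH:8]=[CH:2]/F>>OC1=[CH:8][C@H:2](F)[C@@H:4](F)[CH+:5]1`. The step drawn here, read from left to right, is a Nazarov cyclisation. The reactant has an unlabelled carbon at the middle of its chain, and this carbon is doubly bonded to an oxygen that carries one hydrogen and the formal positive charge. Two vinyl arms leave the oxygen-bearing carbon. One runs through C5 to C4, the other through C8 to C2, and their carbon-carbon double bonds are C4-C5 and C8-C2. C5 and C8 stand next to the oxygen-bearing carbon and each bears one hydrogen. C2 and C4 each bear one hydrogen and one fluorine, and each double bond is drawn with its fluorine trans to the oxygen-bearing carbon. The two fluorine-bearing carbons are the ends of a chain of five carbons. Reactant and product share one formula and one positive charge, and no bond breaks as drawn. The new bond C4-C2 forms between the two chain ends. C4-C5 drops to a single bond, and C8-C2 drops to a single bond. The product holds a new five-membered carbon ring, made up of the oxygen-bearing carbon, C8, C2, C4 and C5. C2 and C4 are now stereocentres, each with hydrogen, fluorine and two ring carbons. The oxygen is a neutral hydroxyl group on a ring double bond that ends at C8, and the formal positive charge stands on C5. The geometries come from B3LYP-D3(BJ)/def2-SVP; the barriers, electronic energies in the gas phase, count from the reactant at its lowest located minimum. 25.1 kcal/mol at M06-2X/def2-TZVP, 23.9 kcal/mol at ωB97M-V/def2-TZVP: this step's barrier moves by -1.2 kcal/mol between the two. Of its class 133 steps are computed alike: for them that move has a median of -0.7 kcal/mol, and eight of ten lie between -1.4 kcal/mol and -0.2 kcal/mol: this step lies inside that span. Add the class's median to a barrier at M06-2X/def2-TZVP: in eight of ten or more of these steps the sum lay within 0.7 kcal/mol of the barrier at ωB97M-V/def2-TZVP; on a next step of the class allow for as much. For this step too the sum came within the allowance: 24.4 kcal/mol, 0.5 kcal/mol from its barrier at ωB97M-V/def2-TZVP; with nothing added the two barriers lie 1.2 kcal/mol apart; this step is one of the 133 steps counted.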